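We write the reaction on the board, `Fc1c(F)c(F)c([C:7]([CH:10]=[C:8]=[O:1])=[O:9])c(F)c1F.C[C:6]#[CH:3]>>C[c:6]1[o:9][c:7](-c2c(F)c(F)c(F)c(F)c2F)[cH:10][c:8](=[O:1])[cH:3]1`, and start with what sits on the reacting atoms. C7 carries the pentafluorophenyl ring and the oxygen O9. C10 has one hydrogen and stands between C7 and C8. C8 is the central carbon of the ketene and holds O1. In the alkyne, C6 bears the methyl group and C3 bears a hydrogen.

As drawn, from left to right, this step is a [4+2] cycloaddition of an alpha-oxoketene with an alkyne to a 4H-pyran-4-one.

Two bonds form, O9-C6 and C8-C3. The product is drawn with a six-membered ring. In that drawing O9 stands between C7 and C6, C3 stands between C6 and C8, and O1 stays on C8 as the ketone oxygen.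

From the structures one would expect C8 to be strongly electrophilic, and the pentafluorophenyl ring should sharpen that. The forecaster reasoned that C3 would be the more nucleophilic end of the alkyne, and that C6 would carry positive charge better once C3 had begun to bond. So C8-C3 should change before O9-C6. The forecaster pictured a single transition state on a path in two stages. The forecaster judged that transition state to be central. The forecaster reasoned that the fluorinated ring and the methyl group would both help the addition along. It guessed a figure for the barrier on those grounds.

Now we walk the path from the reactant end, and two conventions come first. Energies are given in electronic energy at B3LYP-D3(BJ)/def2-SVP in the gas phase, unless something else is named, and a barrier is counted from the complex of the two partners. The charges are IAO charges and the bond orders are of Wiberg's kind, in the IAO basis.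

Where on the path does the transition state lie? The transition state lies at 31% of the stretch of the path in which the bonds change. Take O9-C6 and C8-C3: 31% into the stretch of the path in which the bonds change, the electronic energy at B3LYP-D3(BJ)/def2-SVP in the gas phase stands at 19.5 kcal/mol above the complex of the two partners; O9-C6 is 2.38 Å long (bond order 0.10), C8-C3 is 1.96 Å long (0.41). At the transition state, O9-C6 is less advanced than C8-C3. As for the place of the saddle point, the blind forecast that the transition state would be central does not hold: judged by how far the bond changes have come at the transition state, 24% on average (under 40% early, over 60% late), the transition state is early; the per cent of the stretch says where it lies on the way, which is another measure.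

How high is the climb? The calculation gives a barrier in electronic energy above the complex of the two partners at ωB97M-V/def2-TZVP//B3LYP-D3(BJ)/def2-SVP in the gas phase that comes to 24.5 kcal/mol. Beside it stands a barrier in electronic energy above the complex of the two partners at B3LYP-D3(BJ)/def2-SVP in the gas phase that comes to 19.5 kcal/mol. The blind forecast of 21.0 kcal/mol for the barrier in electronic energy above the complex of the two partners at B3LYP-D3(BJ)/def2-SVP in the gas phase lies 1.5 kcal/mol over the calculated value and counts as a hit.

Do O9-C6 and C8-C3 change together or one after the other? C8-C3 reaches half of its change at 39% of the stretch of the path in which the bonds change, and O9-C6 reaches half of its change at 65% of that stretch. The blind forecast that C8-C3 would change before O9-C6 along the path holds: along the path C8-C3 changes before O9-C6.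

The shape of the path comes next. The forecast that the path would run in two stages does not hold: along the path the bonds change in one stage.

Then we return to O9-C6 and C8-C3: 99% into the stretch of the path in which the bonds change, the electronic energy at B3LYP-D3(BJ)/def2-SVP in the gas phase stands at 36.2 kcal/mol below the complex of the two partners; O9-C6 is 1.49 Å long (bond order 0.97), C8-C3 is 1.49 Å long (1.04). At 99% of that stretch the path is not yet at its end: the energy there lies 19.3 kcal/mol above the minimum at the product end of the path. We end with a reaction energy in electronic energy between the minima at the two ends of the path at B3LYP-D3(BJ)/def2-SVP in the gas phase that comes to -55.5 kcal/mol.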